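The ring in which the bonds change holds six reacting atoms at the saddle point, and they come from these two molecules: `[H]/N=C(/N)[CH:7]=[O:3].C=[C:2]([O:9]C)[CH3:4]>>[H]/N=C(/N)[CH:7]([OH:3])[O:9]C.C=[C:2]=[CH2:4]`. I walk round it by the labels. In `[H]/N=C(/N)[CH:7]=[O:3]`, the carbon C7 carries O3 as its double-bonded oxygen. The partner `C=[C:2]([CH3:4])[O:9]C` brings C2 with the methoxy oxygen O9 on it, and next to C2 the methyl carbon C4 with one of its hydrogens, H4. Two bonds form and two break. C2-O9 breaks and O9-C7 forms. C4-H4 breaks and H4-O3 forms. In the same step C7-O3 drops to a single bond and C4-C2 rises to a double bond. The products are `[H]/N=C(/N)[CH:7]([OH:3])[O:9]C`, where C7 carries both oxygens and the former H4 sits on O3, and `C=C=C`, a three-carbon chain with two double bonds.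

The saddle point and the minima on both sides were optimised at B3LYP-D3(BJ)/def2-SVP in the gas phase; every other level here is a single point on those geometries. What does going to another level do to the barrier of this one step? How far does its number differ from level to level? And what of the reaction energy? For the energies, unless something else is named, an energy here is an electronic energy at B3LYP-D3(BJ)/def2-SVP in the gas phase, and a barrier is counted from the separated molecules.

First comes the dispersion term. At B3LYP-D3(BJ)/def2-SVP, in electronic energy, the D3(BJ) dispersion term lowers the barrier, counted from the separated molecules, by 8.2 kcal/mol. Next, in electronic energy in the gas phase, the change from B3LYP-D3(BJ)/def2-SVP to M06-2X/def2-TZVP//B3LYP-D3(BJ)/def2-SVP raises the barrier, counted from the separated molecules, by 3.3 kcal/mol. Last, in electronic energy in the gas phase, the change from B3LYP-D3(BJ)/def2-SVP to ωB97M-V/def2-TZVP//B3LYP-D3(BJ)/def2-SVP raises the barrier, counted from the separated molecules, by 3.9 kcal/mol.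

The barriers themselves come next in the same order, with the geometry's own level at the head. The barrier in electronic energy above the separated molecules in the gas phase, always with the saddle point and the minima on both sides as optimised at B3LYP-D3(BJ)/def2-SVP, comes to 61.6 kcal/mol at B3LYP-D3(BJ)/def2-SVP, 69.7 kcal/mol at B3LYP/def2-SVP, 64.8 kcal/mol at M06-2X/def2-TZVP and 65.5 kcal/mol at ωB97M-V/def2-TZVP.

A planner also looks at the energy between the two sides of the drawing, so I take the levels once more in that order. The geometry's own level gives a reaction energy in electronic energy between the separate, relaxed molecules of the two sides at B3LYP-D3(BJ)/def2-SVP in the gas phase that comes to 23.4 kcal/mol. Next stands a reaction energy in electronic energy between the separate, relaxed molecules of the two sides at B3LYP/def2-SVP//B3LYP-D3(BJ)/def2-SVP in the gas phase that comes to 23.4 kcal/mol. After that comes a reaction energy in electronic energy between the separate, relaxed molecules of the two sides at M06-2X/def2-TZVP//B3LYP-D3(BJ)/def2-SVP in the gas phase that comes to 19.6 kcal/mol. Last stands a reaction energy in electronic energy between the separate, relaxed molecules of the two sides at ωB97M-V/def2-TZVP//B3LYP-D3(BJ)/def2-SVP in the gas phase that comes to 21.3 kcal/mol.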